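Which groups sit on the reacting atoms? The structures as drawn answer that: `[BH3-:6][NH3+:8].C/[N:9]=[CH:4]/c1cccc(F)c1>>[BH2:6][NH2:8].C[NH:9][CH2:4]c1cccc(F)c1`.

As drawn, from left to right, this step is a transfer of two hydrogens from an amine borane to an imine.

What does the amine borane bring? The molecule `[BH3-:6][NH3+:8]` carries three hydrogens on B6 and three on N8, and B6 and N8 are joined to each other. B6 has a formal negative charge and N8 a formal positive charge. H6 is one of the hydrogens on B6, and H8 is one of those on N8.

What does the imine bring? In `C/[N:9]=[CH:4]/c1cccc(F)c1`, N9 bears a methyl group and C4 bears one hydrogen and a phenyl ring. The ring has a fluorine meta to the ring carbon joined to C4.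

Which bonds are gone, and which are new? H8-N8 and B6-H6 break, while H8-N9 and H6-C4 form. C4-N9 drops to a single bond.

What stands on the product side? The molecule `[BH2:6][NH2:8]` has two hydrogens on B6 and two on N8, with no formal charge on either atom. The amine `C[NH:9][CH2:4]c1cccc(F)c1` has the methyl group, H8 and C4 on N9. C4 is a methylene carbon between N9 and the fluorinated ring, and H6 is one of its two hydrogens.

The two levels differ in how the energy is computed, not in the structures: the geometries are those of B3LYP-D3(BJ)/def2-SVP; electronic energies in the gas phase are used throughout; reaction energies are differences between the separate, relaxed molecules of the two sides.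

This step's reaction energy reads -26.5 kcal/mol at M06-2X/def2-TZVP and -25.7 kcal/mol at ωB97M-V/def2-TZVP: the reaction energy shifts by +0.8 kcal/mol.

Within the class, over 127 counted steps, the shift has a median of +1.2 kcal/mol, eight of ten from +0.8 kcal/mol to +1.6 kcal/mol; among those counted, this step lies at the lower end of that span.

Given a further step of the class, the estimate of the reaction energy at ωB97M-V/def2-TZVP is the value at M06-2X/def2-TZVP plus 1.2 kcal/mol; 0.4 kcal/mol is the margin, as far as that span reaches from the median; such a margin covers the move from one level to the other and says nothing of the error left at the second.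

Applied to this step, the rule turns -26.5 kcal/mol into -25.3 kcal/mol (plus 1.2 kcal/mol), against -25.7 kcal/mol at ωB97M-V/def2-TZVP, a gap of 0.4 kcal/mol, inside the margin.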